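What has to be known first? Which groups sit on the reacting atoms. The first molecule, `COC(=O)C[N+:3](=[CH2:8])[O-:6]`, has N3 double-bonded to C8, a bare methylene end, and single-bonded to O6, which carries the formal negative charge. N3 carries the positive charge and also a methylene group that leads on to the ester group. The second molecule, `COC[C:5]#[C:4]C`, has a triple bond between C4 and C5. C4 bears a methyl group and C5 bears a methoxymethyl group.

What must change? The carbon end and the oxygen end of the first molecule have to join the two ends of the triple bond. Each product holds a ring of five atoms: O6, N3, C8 and the two former alkyne carbons. This can happen in two ways. Path 2 is drawn as `COC(=O)C[N+:3](=[CH2:8])[O-:6].COC[C:5]#[C:4]C>>COC[C:5]1=[C:4](C)[O:6][N:3](CC(=O)OC)[CH2:8]1`. Here C8-C5 forms and O6-C4 forms, and the methyl-bearing carbon ends up bound to oxygen. Path 1 is drawn as `COC(=O)C[N+:3](=[CH2:8])[O-:6].COC[C:5]#[C:4]C>>COC[C:5]1=[C:4](C)[CH2:8][N:3](CC(=O)OC)[O:6]1`. Here C8-C4 forms and O6-C5 forms, and the methoxymethyl-bearing carbon ends up bound to oxygen.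

What could tell the two apart before any calculation? The forecaster reasoned that neither alkyne substituent was strongly polarising. It thought that the methoxymethyl group would make C5 slightly more positive and draw the oxygen there, as in path 1. It reasoned that the methoxymethyl group was also the larger substituent. Path 1 would bring that group up to the oxygen end, where the forecaster pictured the nitrogen substituent projecting. Path 2 would set it beside the bare C8 and would leave the small methyl facing the oxygen end. The forecaster judged that size would count for more than the weak inductive pull. The forecaster expected that path 2 would have the lower barrier.

Numbers need a stated footing before they can be weighed: unless something else is named, barriers are counted from the separated molecules and given in electronic energy, in the gas phase, at ωB97M-V/def2-TZVP//B3LYP-D3(BJ)/def2-SVP. On the two barriers themselves, the blind forecast that path 2 would have the lower barrier does not hold: the barrier in electronic energy above the separated molecules at ωB97M-V/def2-TZVP//B3LYP-D3(BJ)/def2-SVP in the gas phase on path 2, 9.0 kcal/mol, and that on path 1, 9.8 kcal/mol, are about the same.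

Is that gap worth reading anything into? The barrier in electronic energy above the separated molecules at ωB97M-V/def2-TZVP//B3LYP-D3(BJ)/def2-SVP in the gas phase of path 1 and that of path 2 lie 0.8 kcal/mol apart, which counts as about the same. For the choice between the two orientations, path 2 and path 1 lie too close to name a winner.

Then do the saddle points themselves differ? The measure here is how far each forming bond has come, and bond orders are Wiberg bond orders in the IAO basis, at B3LYP-D3(BJ)/def2-SVP. For the orientation that joins C8 to C5, C8-C5 has covered 32% of the way to its product bond order at the transition state of path 2, and O6-C4 has covered 27% of the way to its product bond order. For the orientation that joins C8 to C4, C8-C4 has covered 34% of the way to its product bond order at the transition state of path 1, and O6-C5 has covered 27% of the way to its product bond order.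

Where do these structures stand on the way from the starting molecules to the products? The transition state is early in both paths. Set side by side, the two paths are about the same in the mean share of their change in bond order that the two forming bonds have made and the synchronicity, all at the transition state.

What of the products, the other end of each path? The reaction energy in electronic energy between the separate, relaxed molecules of the two sides at ωB97M-V/def2-TZVP//B3LYP-D3(BJ)/def2-SVP in the gas phase on path 2, -56.1 kcal/mol, is lower than that on path 1, -53.9 kcal/mol.

What do the same structures give at the level used for their geometries? The barrier in electronic energy above the separated molecules at B3LYP-D3(BJ)/def2-SVP in the gas phase on path 2, 2.4 kcal/mol, and that on path 1, 2.7 kcal/mol, are about the same.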